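`C[n:1]1[n:6][c:5](-c2ccc(F)cc2)[o:9][c:4]1=O`

C5-O9 and N1-C4 are the two bonds that have to break in `C[n:1]1[n:6][c:5](-c2ccc(F)cc2)[o:9][c:4]1=O>>C[N-:1][N+:6]#[C:5]c1ccc(F)cc1.O=[C:4]=[O:9]`.

The step drawn here, read from left to right, is a loss of carbon dioxide from a 1,3,4-oxadiazol-2(3H)-one to a nitrile imine.

What does each side hold? The reactant `Cn1nc(-c2ccc(F)cc2)oc1=O` is one molecule with a five-membered ring of two nitrogens, two carbons and one oxygen. The product side holds two separate molecules: the open chain `C[N-][N+]#Cc1ccc(F)cc1` and carbon dioxide `O=C=O`.

Which atoms belong to which product? N1, N6 and C5 belong to the chain. C4 and O9 belong to carbon dioxide, whose second oxygen is the carbonyl oxygen on C4 of the ring.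

What is new on the product side? Between atoms that were apart in the reactant, the drawing shows no new bond. C4-O9 rises to a double bond. C5-N6 rises to a triple bond. As drawn, N1 carries a negative formal charge and N6 a positive one.

What sits at the reacting atoms? N1 bears a methyl group, in the ring and in the chain alike. C5 bears the para-fluorophenyl group, and in the chain it stands between that group and N6.

One set of geometries, optimised at B3LYP-D3(BJ)/def2-SVP, serves both levels; electronic energies in the gas phase are used throughout; by reaction energy is meant the difference between the separate, relaxed molecules of the two sides. This step's reaction energy is 49.9 kcal/mol at B3LYP-D3(BJ)/def2-SVP and 42.0 kcal/mol at B3LYP-D3(BJ)/def2-TZVP; that is a shift of -7.9 kcal/mol. Within the class, over 111 counted steps, the median shift is -7.5 kcal/mol and eight of ten fall between -7.9 kcal/mol and -6.9 kcal/mol; this step is among those counted and lies at the lower end of that span. As to a further step of the class, the reaction energy at B3LYP-D3(BJ)/def2-TZVP is estimated as the one at B3LYP-D3(BJ)/def2-SVP less 7.5 kcal/mol, give or take 0.6 kcal/mol, that span's farthest reach from its median; the margin tells how well the one level can stand in for the other in this class, not how accurate either is. This step by the rule: 49.9 kcal/mol less 7.5 kcal/mol comes to 42.4 kcal/mol; the value computed at B3LYP-D3(BJ)/def2-TZVP is 42.0 kcal/mol; the difference, 0.4 kcal/mol, is inside the margin.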